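Look at the two partners on the board. One partner is `Fc1cccc([N:2]=[N+:1]=[N-:7])c1`: a benzene ring with a fluorine on it and, in the meta position to that fluorine, a chain of three nitrogens. N2 is the nitrogen bonded to the ring, N1 stands in the middle with the formal plus charge, and N7 is the terminal nitrogen with the formal minus charge. The other partner is `COC[C:9]#[CH:8]`: a carbon-carbon triple bond between C8 and C9. C8 is the terminal carbon and carries one hydrogen. C9 carries a methylene group, and that methylene bears a methoxy group. So the aryl group sits right on N2, the methoxymethyl group sits right on C9, and a lone hydrogen sits on C8.

Here is the whole change as drawn: `Fc1cccc([N:2]=[N+:1]=[N-:7])c1.COC[C:9]#[CH:8]>>COC[c:9]1[n:7][n:1][n:2](-c2cccc(F)c2)[cH:8]1`. As drawn, from left to right, this step is a 1,3-dipolar cycloaddition of an azide to an alkyne.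

Read the product side with me. It holds a five-membered ring made of three nitrogens and two carbons. Two bonds form: N2-C8 and N7-C9. The aryl-bearing N2 ends up bonded to the hydrogen-bearing C8, and N7 ends up bonded to C9, the carbon with the methoxymethyl group. C8-C9 stays in the ring, and so does N1-N7.

You will want numbers now, so fix the conventions. For all that comes, unless something else is named, an energy here is an electronic energy at B3LYP-D3(BJ)/def2-SVP in the gas phase and a barrier is counted from the complex of the two partners. Bond orders are Wiberg bond orders in the IAO basis.

Take the atom pairs N2 with C8 and N7 with C9. In the calculation, the point at 4% of the stretch of the path in which the bonds change has an electronic energy at B3LYP-D3(BJ)/def2-SVP in the gas phase of 13.3 kcal/mol above the complex of the two partners, with 2.46 Å for N2-C8 (bond order 0.08), 2.51 Å for N7-C9 (0.07).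

Where does the transition state lie? The transition state comes at 31% of the stretch of the path in which the bonds change.

How high is that point? The computed path has a barrier of 18.5 kcal/mol in electronic energy above the complex of the two partners at B3LYP-D3(BJ)/def2-SVP in the gas phase, and beside it stands a barrier of 23.0 kcal/mol in electronic energy above the complex of the two partners at ωB97M-V/def2-TZVP//B3LYP-D3(BJ)/def2-SVP in the gas phase.

How far have the two forming bonds come there? At the transition state the two forming bonds stand, on average, at 22% of their change in bond order; under 40% counts as early and over 60% as late, so it is early; the per cent of the stretch measures something else, the place on the way. The path runs in one stage.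

Now return to N2-C8 and N7-C9. On the computed path, the point at 73% of the stretch of the path in which the bonds change has an electronic energy at B3LYP-D3(BJ)/def2-SVP in the gas phase of 12.4 kcal/mol below the complex of the two partners, with 1.79 Å for N2-C8 (bond order 0.84), 1.58 Å for N7-C9 (0.99).

From the point at 73% of that stretch the energy has 54.4 kcal/mol yet to fall to the minimum at the product end of the path. The calculation gives the step a reaction energy that comes to -66.8 kcal/mol in electronic energy between the minima at the two ends of the path at B3LYP-D3(BJ)/def2-SVP in the gas phase.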